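Let us stand at the reactant end of the path and put the molecule on the board: `C[Se@:2](=[O:7])[C:4]1(C2CC2)CC[CH2:1]1`. It holds a four-membered ring and a three-membered ring, and one selenium atom with a methyl group on it. Now the labels. Se2 carries the methyl group and O7, and it is bonded to C4. C4 is a ring carbon that also bears the cyclopropyl group. Its neighbour in the ring, C1, carries H1. That is everything we need to read the arrow, and the whole step as drawn is `C[Se@:2](=[O:7])[C:4]1(C2CC2)CC[CH2:1]1>>C[Se:2][OH:7].C1CC1[C:4]1=[CH:1]CC1`.

As drawn, from left to right, this step is a selenoxide syn elimination.

Reading across the arrow, we find three bonds marked for change. H1-O7 forms. H1-C1 breaks. C4-Se2 breaks. On the left C1-C4 is drawn as a single bond, and on the right it stands as the double bond of `[CH:1]1=[C:4](C2CC2)CC1`, while Se2-O7 drops from a double bond to a single bond. The fragment that holds Se2, O7 and H1 is `C[Se]O`. The four-membered ring is present on both sides of the arrow, and one molecule becomes two. What we can read off the drawing stops here, and the rest belongs to the calculation.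

We need a common footing for what comes: here the level is B3LYP-D3(BJ)/def2-SVP in the gas phase, energies are told in electronic energy and a barrier is measured from the minimum at the reactant end of the path, save where something else is named. For the bonds, bond orders are Wiberg bond orders in the IAO basis.

Now we walk along the path and keep our eyes on H1, on O7 and on C4-Se2. In the calculation, at 50% of the stretch of the path in which the bonds change, the electronic energy at B3LYP-D3(BJ)/def2-SVP in the gas phase is 15.7 kcal/mol above the minimum at the reactant end of the path, with H1-O7 at 1.53 Å (bond order 0.20), H1-C1 at 1.16 Å (0.72), C4-Se2 at 2.56 Å (0.48).

Do H1-C1 and H1-O7 change together, or one after the other? Along the path H1-C1 and H1-O7 change together. The path runs in one stage.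

Where does the transition state lie? The transition state is reached at 58% of the stretch of the path in which the bonds change.

And at that point, which has come further, H1-C1 or H1-O7? At the transition state, H1-C1 and H1-O7 are about equally far along.

How far have all three marked bonds come there? The three forming and breaking bonds have made 48% of their change in bond order at the transition state, on average: by that measure (under 40% early, over 60% late) it is central; where it lies on the way, in per cent of the stretch, is another measure.

How high is the pass we have to cross? The calculation gives a 17.5 kcal/mol barrier at B3LYP-D3(BJ)/def2-SVP in the gas phase, in electronic energy, above the minimum at the reactant end of the path. Right beside it we write a 25.7 kcal/mol barrier at ωB97M-V/def2-TZVP//B3LYP-D3(BJ)/def2-SVP in the gas phase, in electronic energy, above the minimum at the reactant end of the path.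

We go on to the far side of the transition state and look again at H1-C1, H1-O7 and C4-Se2. On the computed path, at 76% of the stretch of the path in which the bonds change, the electronic energy at B3LYP-D3(BJ)/def2-SVP in the gas phase is 8.3 kcal/mol above the minimum at the reactant end of the path, with H1-O7 at 1.00 Å (bond order 0.74), H1-C1 at 1.71 Å (0.13), C4-Se2 at 2.70 Å (0.14).

The point at 76% of that stretch is not the path's end: its energy stands 13.9 kcal/mol above the minimum at the product end of the path. For the whole step we have a reaction energy of -5.6 kcal/mol at B3LYP-D3(BJ)/def2-SVP in the gas phase, in electronic energy, between the minima at the two ends of the path.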